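In the step `O=[C:3]([N:6]=[N+:5]=[N-:8])[c:2]1ccccc1F>>[N:8]#[N:5].O=[C:3]=[N:6][c:2]1ccccc1F`, the reacting atoms on the left side are the ring carbon C2, the carbonyl carbon C3 that it carries, and the azide group that C3 carries through N6. As drawn, from left to right, this step is a Curtius rearrangement. The reactant `[N-:8]=[N+:5]=[N:6][C:3](=O)[c:2]1ccccc1F` is an acyl azide: a benzene ring with the carbonyl group on C2 and a fluorine on the ring carbon next to C2. Its azide chain runs from N6 through N5 to N8, with a positive formal charge on N5 and a negative formal charge on N8. The right side holds two separate molecules, neither with a formal charge. One, `[N:8]#[N:5]`, is molecular nitrogen, made of N5 and N8. The other, `O=[C:3]=[N:6][c:2]1ccccc1F`, is an aryl isocyanate, in which a chain of oxygen, C3 and N6 ends at the fluorinated ring. On the product side, C2-N6 is a new bond. C2-C3 is gone, and N6-N5 is gone as well. C3-N6, a single bond in the reactant, rises to a double bond. N5-N8, drawn double in the reactant, is drawn triple in the product. The geometries come from B3LYP-D3(BJ)/def2-SVP and stay the same at both levels; by reaction energy is meant the difference between the separate, relaxed molecules of the two sides; all energies are electronic energies in the gas phase. The reaction energy of this step is -47.4 kcal/mol at B3LYP-D3(BJ)/def2-SVP, -56.7 kcal/mol at ωB97M-V/def2-TZVP: the reaction energy shifts by -9.3 kcal/mol. Within the class, over 224 counted steps, the same change of level shifts the reaction energy by -9.1 kcal/mol in the median, by -9.6 kcal/mol to -8.6 kcal/mol in eight of ten; this step, one of those counted, lies inside that span. On a further step of the class, the reaction energy at ωB97M-V/def2-TZVP is estimated as the one at B3LYP-D3(BJ)/def2-SVP less 9.1 kcal/mol, give or take 0.5 kcal/mol, that span's farthest reach from its median; the margin is on the shift between the two levels alone, not on how accurate either level is. Worked on this step, -47.4 kcal/mol less 9.1 kcal/mol makes -56.5 kcal/mol, where ωB97M-V/def2-TZVP gives -56.7 kcal/mol; the difference, 0.2 kcal/mol, is inside the margin.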